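`[nH]1c2c[cH:5][c:7]([C:1]([N:2]([CH2:6]CC)[CH2:4]CC)=[O:3])cc2nc1NC(=O)OC`

The carbonyl carbon C1 carries O3 and the ring carbon C7 of a benzimidazole, and N2 carries the propyl chains that start at C4 and C6: `[nH]1c2c[cH:5][c:7]([C:1]([N:2]([CH2:6]CC)[CH2:4]CC)=[O:3])cc2nc1NC(=O)OC`. The motion is a rotation around the carbon-nitrogen bond of a tertiary amide. The moving part is C1-N2, with O3 and C7 at one end and C4 and C6 at the other; C5 is the ring carbon beside C7, and a methyl carbamate sits on the imidazole ring. The source of both geometries and energies is the neural network potential OrbMol v2.

The forecaster took the partial double bond between C1 and N2 as the moving part, held in place by donation from the nitrogen lone pair into the carbonyl, and reasoned that losing this overlap on turning accounted for most of the barrier. The aryl ring on C1 seemed to compete weakly for the carbonyl, and the electron-rich fused ring system seemed to make the carbonyl a poorer acceptor from nitrogen, both pulling the barrier below that of a simple alkyl amide. The forecaster also judged that the propyl chains crowded the ring in the ground state, pushing it out of the amide plane, and that part of this strain was released at the transition state, though the absence of branching beside nitrogen kept that gain modest. In the gas phase nothing stabilised the polar amide, and the barrier was therefore expected to stay low. Both ends were taken as almost equal in energy, as the nitrogen substituents are both propyl groups and only the asymmetry of the ring told them apart. At the transition state nitrogen was pictured as pyramidalising, leaving the axis essentially a single bond between a carbonyl carbon and an amine nitrogen, clearly longer than before.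

Barriers count from the first minimum, as gas-phase electronic energy. The calculation gives a barrier of 14.5 kcal/mol. The path started from a single initial conformer. On the barrier the forecaster gave 14.0 kcal/mol, which is 0.5 kcal/mol too low. The potential was built to copy ωB97M-V with def2-TZVPD. End minus start comes to 0.2 kcal/mol, and the two count as level. In the first minimum C4 stands on the side of O3, and in the second minimum C6 does. The drawing makes C4 and C6 equivalent: the two ends differ only in how the rest is folded.

C1-N2 stands at 1.43 Å at the transition state, against 1.36 Å in the first minimum and 1.36 Å in the second minimum. The forecast of 1.45 Å for the axis at the transition state came out 0.02 Å too long. The angle sum at N2 goes from 359° in the first minimum to about 345° at the transition state and to 359° in the second minimum. Just one of the two paths over the top was computed. At the transition state both groups on N2 lean toward O3, one on each face of the carbonyl plane. The dihedral angle O3-C1-N2-C6 reads 58° at the saddle, against about 165° in the first minimum and about -5° in the second minimum. The torsion angle O3-C1-N2-C4 runs from about 0° through -77° at the saddle point to about 165°. C1-O3 is 1.22 Å in the first minimum, 1.21 Å in the transition structure and 1.22 Å in the second minimum, and C1-C7 is 1.50 Å in the first minimum, 1.49 Å in the transition state and 1.50 Å in the second minimum. The group joined through C1-C7 turns as well: the twist about C1-C7 (zero when flat) reads about 10° at the transition state, against about 55° in the first minimum and about 65° in the second minimum.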